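Given `O=[N:6][NH:4][CH2:5][CH2:2]O>>O=[N:6][CH2:2]O.[NH:4]=[CH2:5]`, with C2-N6 to be made and C2-C5 and N4-N6 to be broken, how high is the barrier of this step, and how does it stand among the steps of its class? The bonds that change in this step: a carbon-nitrogen bond forms, a carbon-carbon bond breaks, a nitrogen-nitrogen bond breaks and a carbon-nitrogen single bond becomes a double bond; the members of its class, steps that start from one molecule, drawn from a public data set and recomputed here, share this pattern. Of a structure only the changing bonds, and which of them have an atom in common, decide on membership; 9 non-hydrogen atoms is the largest member's size.

The reactant `O=[N:6][NH:4][CH2:5][CH2:2]O` is an open chain. At one end N6 carries a terminal oxygen through a double bond, a nitroso group, and is joined to N4. N4 bears one hydrogen and links N6 to C5. C5 is a methylene carbon joined to C2, and C2 is a second methylene carbon carrying the hydroxyl group at the other end of the chain. The reacting atoms run along the chain as N6, N4, C5, C2, and the outer pair of that row, N6 and C2, are the atoms to be joined. At the saddle point C2, C5, N4 and N6 form a ring of four atoms. In the product `O=[N:6][CH2:2]O` the new bond C2-N6 stands where N6 held N4, and N6 now bears the hydroxyl-carrying methylene carbon. The other product, `[CH2:5]=[NH:4]`, is methanimine: C5-N4 rises to a double bond between a methylene carbon and a nitrogen bearing one hydrogen.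

Measured from the minimum at the reactant end of the path, the two barriers share one level, B3LYP-D3(BJ)/def2-SVP in the gas phase, which also gave geometries and harmonic frequencies; in this class one molecule passes through the saddle point. The zero-point energy is the vibrational energy left at absolute zero; the saddle point's share less the starting point's is added to the electronic barrier. In electronic energy the barrier is 76.5 kcal/mol, with zero-point energy 72.9 kcal/mol: this step's correction comes to -3.6 kcal/mol. 55 steps counted for the class: a median correction of -3.0 kcal/mol, four in five between -3.9 kcal/mol and -1.9 kcal/mol; this step's correction lies inside that range. The rule to carry over: electronic barrier less 3.0 kcal/mol gives the barrier with zero-point energy, within 1.1 kcal/mol for at least four in five counted steps. Applied here the rule yields 73.5 kcal/mol, the calculation 72.9 kcal/mol; that leaves 0.6 kcal/mol, which is inside the margin.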